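In `Cl[C:1]1=[C:7](C2CCC2)[CH2:3][C:8](=[O:6])[CH2:5]1>>[O+:6]#[C-:8].Cl[C:1](=[CH2:5])[C:7](C1CCC1)=[CH2:3]`, the carbonyl carbon C8, double-bonded to O6, stands between the methylene carbons C3 and C5 in a five-membered ring, and the other two ring atoms, C1 and C7, are joined by a double bond; C1 bears a chlorine atom and C7 a cyclobutyl group. As drawn, from left to right, this step is a cheletropic loss of carbon monoxide from a cyclic ketone to a diene. The reactant side holds one molecule, the ring ketone, and the product side holds two: carbon monoxide, made up of C8 and O6, and the diene. C5-C8 breaks and C3-C8 breaks in the same step, and each of these two bonds has a methylene carbon at one end and C8 at the other. The two are different as drawn: C5 is attached to C1, the carbon with chlorine, while C3 is attached to C7, the carbon with the cyclobutyl group. No bond forms between C3 and C5, and the five-membered ring is gone from the product side. Its atoms C5, C1, C7 and C3 make up the four-carbon chain of the diene, in which C5-C1 rises to a double bond, C7-C3 rises to a double bond and C1-C7 drops to a single bond. C8-O6, a double bond in the ketone, is drawn as a triple bond in carbon monoxide, with a positive formal charge on O6 and a negative one on C8. A single level serves throughout, B3LYP-D3(BJ)/def2-SVP in the gas phase, for geometries and harmonic frequencies too; the class is one in which one molecule becomes two; a reaction energy here is the product side's energy less the reactant side's, taken between the separate, relaxed molecules of the two sides; free energies are for ideal gases at 298.15 K, each species at 1 atm. In electronic energy the reaction energy is 32.1 kcal/mol, in free energy 17.9 kcal/mol: this step's correction comes to -14.2 kcal/mol. -11.5 kcal/mol is the entropy term by itself: splitting one molecule into two trades vibration for translation and rotation; the rest of the correction, -2.7 kcal/mol, is zero-point energy and thermal enthalpy. Over all 8,144 computed steps in which one molecule becomes two, whatever their class, none larger than 24 non-hydrogen atoms, the corrections have their median at -15.1 kcal/mol; -17.1 kcal/mol to -13.3 kcal/mol holds four in five; for a similar step of a class not counted here: take 15.1 kcal/mol off its electronic reaction energy; margin 2.0 kcal/mol. The margin is too narrow for some kinds of splitting, though, which take off about 18 kcal/mol. In this one class 454 steps are counted: median correction -14.8 kcal/mol, four fifths of them between -15.3 kcal/mol and -14.1 kcal/mol; this step's own correction lies inside that range. With the class known, take 14.8 kcal/mol off a further step's electronic reaction energy to get the one in free energy, with a margin of 0.7 kcal/mol, as far as that range reaches from the median; the margins told here describe the correction's spread, not the reaction energy's accuracy. The coarser rule, worked on this step, gives 17.0 kcal/mol where the calculation has 17.9 kcal/mol: 0.9 kcal/mol apart, inside the coarser rule's margin of 2.0 kcal/mol. Worked with the class's median, 32.1 kcal/mol less 14.8 kcal/mol comes to 17.3 kcal/mol, 0.6 kcal/mol from the computed 17.9 kcal/mol, inside the class's margin of 0.7 kcal/mol; on this step the class's rule is the closer of the two. B3LYP-D3(BJ)/def2-SVP puts this step's electronic reaction energy too high: on the same geometries ωB97M-V/def2-TZVP gives +26.6 kcal/mol.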